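`O=[N+]([O-])c1ccc([C:4]#[N+:9][CH2-:6])cc1.c1coc([C:1]#[CH:5])c1`

In the first reactant a para-nitrophenyl group sits on C4, and C4 is bonded to N9, which in turn carries the methylene end C6. In the second reactant a furan ring sits on C1 of the alkyne, and C5 is the terminal carbon with its one hydrogen. The reaction as drawn is `O=[N+]([O-])c1ccc([C:4]#[N+:9][CH2-:6])cc1.c1coc([C:1]#[CH:5])c1>>O=[N+]([O-])c1ccc([C:4]2=[N:9][CH2:6][C:1](c3ccco3)=[CH:5]2)cc1`. Two bonds form, C4-C5 and C6-C1. C4-N9 and C5-C1 are drawn triple on the left and double on the right. The product carries a ring of five atoms, with the furan ring on C1 and the para-nitrophenyl group on C4.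

As drawn, from left to right, this step is a 1,3-dipolar cycloaddition of a nitrile ylide to an alkyne.

The forecaster reasoned that the para-nitrophenyl group would pull electron density out of the dipole. It reasoned that the furan ring would push electron density into the alkyne. The forecaster judged the pairing of the two partners to be a good one. The forecaster argued that this reactive dipole and this good pairing should keep the barrier down. Bending the near-linear dipole and distorting the alkyne should cost some energy in return. The forecaster expected the reaction to release energy as two new sigma bonds replaced one alkyne pi bond and the dipolar bonding of the ylide. It reasoned that losing the stabilisation of the dipole would hold that release back.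

From here on, what follows is electronic energy at ωB97M-V/def2-TZVP on geometries from B3LYP-D3(BJ)/def2-SVP in the gas phase wherever nothing else is named, with each barrier counted from the separated molecules. The calculation arrives at a barrier in electronic energy above the separated molecules at ωB97M-V/def2-TZVP//B3LYP-D3(BJ)/def2-SVP in the gas phase that comes to 5.8 kcal/mol. The blind forecast of 9.0 kcal/mol for the barrier in electronic energy above the separated molecules at ωB97M-V/def2-TZVP//B3LYP-D3(BJ)/def2-SVP in the gas phase lies 3.2 kcal/mol over the calculated value.

Turning to the level of theory, keeping the structures of the saddle point and of the minima on both sides as B3LYP-D3(BJ)/def2-SVP gave them, the barrier in electronic energy above the separated molecules in the gas phase is 2.5 kcal/mol at B3LYP-D3(BJ)/def2-SVP, 4.6 kcal/mol at B3LYP-D3(BJ)/def2-TZVP, 6.1 kcal/mol at ωB97X-D/6-311+G(d,p) and 5.8 kcal/mol at ωB97M-V/def2-TZVP. Set against the level of the geometries, in electronic energy in the gas phase, the change from B3LYP-D3(BJ)/def2-SVP to B3LYP-D3(BJ)/def2-TZVP//B3LYP-D3(BJ)/def2-SVP raises the barrier, counted from the separated molecules, by 2.1 kcal/mol. Likewise, in electronic energy in the gas phase, the change from B3LYP-D3(BJ)/def2-SVP to ωB97X-D/6-311+G(d,p)//B3LYP-D3(BJ)/def2-SVP raises the barrier, counted from the separated molecules, by 3.6 kcal/mol.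

The continuum media come next. Going from the gas phase to a conductor-like polarizable continuum model of acetonitrile at B3LYP-D3(BJ)/def2-SVP, in electronic energy, raises the barrier, counted from the separated molecules, by 1.9 kcal/mol. Alongside this, going from the gas phase to the SMD (solvation model based on density) continuum model of acetonitrile at B3LYP-D3(BJ)/def2-SVP, in electronic energy, raises the barrier, counted from the separated molecules, by 1.7 kcal/mol. For the remaining medium, going from the gas phase to the SMD (solvation model based on density) continuum model of toluene at B3LYP-D3(BJ)/def2-SVP, in electronic energy, raises the barrier, counted from the separated molecules, by 1.3 kcal/mol.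

What remains is where the step leads. The path closes with a reaction energy in electronic energy between the minima at the two ends of the path at ωB97M-V/def2-TZVP//B3LYP-D3(BJ)/def2-SVP in the gas phase that comes to -96.6 kcal/mol. The geometry level yields a reaction energy in electronic energy between the minima at the two ends of the path at B3LYP-D3(BJ)/def2-SVP in the gas phase that comes to -91.5 kcal/mol. The separated molecules show a reaction energy in electronic energy between the separate, relaxed molecules of the two sides at ωB97M-V/def2-TZVP//B3LYP-D3(BJ)/def2-SVP in the gas phase that comes to -101.0 kcal/mol. The blind forecast of -66.0 kcal/mol for the reaction energy in electronic energy between the separate, relaxed molecules of the two sides at ωB97M-V/def2-TZVP//B3LYP-D3(BJ)/def2-SVP in the gas phase lies 35.0 kcal/mol over the calculated value.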